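Which bonds, named by their atom labels, have to be made and broken in `C[N+:8](=[CH2:4])[N-:6]C(=O)C(F)(F)F.CO[C:7](C)=[CH2:1]>>CO[C@@:7]1(C)[CH2:4][N:8](C)[N:6](C(=O)C(F)(F)F)[CH2:1]1`? The step drawn here, read from left to right, is a 1,3-dipolar cycloaddition of an azomethine imine to an alkene.

Two bonds form: C4-C7 and N6-C1. C4-N8 drops to a single bond, and C7-C1 drops to a single bond. No pair of atoms loses its link in the drawing.

What is the azomethine imine? It is a chain of three atoms, C4, N8 and N6. C4 is a methylene end, joined to N8 by a double bond. N8 carries a formal positive charge and a methyl group, and a single bond joins it to N6. N6 carries a formal negative charge and a trifluoroacetyl group, bound through the carbonyl carbon of that group.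

What is the alkene? It has two carbons, C1 and C7, joined by a double bond. C1 is a methylene end. C7 carries a methoxy group, bound through its oxygen, and a methyl group.

What does the product look like? It is a neutral molecule with a five-membered ring, which runs from C7 to C4, N8, N6 and C1 and closes back to C7. Both formal charges are gone. C7 now bears four groups, namely C4, C1, methoxy and methyl, and it is drawn as a stereocentre with one configuration.

As its zero a barrier has the separated molecules; the level is B3LYP-D3(BJ)/def2-SVP throughout, and the kind of energy is electronic; no structure was relaxed in a solvent model: each such model acts on the gas-phase geometries as they are. This step has a barrier of 13.2 kcal/mol in the gas phase and one of 15.2 kcal/mol in a conductor-like polarizable continuum model of toluene; the shift with the change of medium is +2.0 kcal/mol. Taking the 222 counted steps of the class together, the median of the shifts is +1.6 kcal/mol, and +0.8 kcal/mol to +2.6 kcal/mol is the span of eight in ten; this step is one of the counted; it lies within that span. Where a further step of this class comes in, to get the barrier in the conductor-like model of toluene, add 1.6 kcal/mol to the one in the gas phase; the margin on that is 1.0 kcal/mol, the farthest that the span runs from its median; that margin is on the change of medium alone; more than half of the median shift is margin here (1.0 kcal/mol of 1.6 kcal/mol): the direction carries to a further step, the size much less so. With this step's own numbers the rule reads 13.2 kcal/mol plus 1.6 kcal/mol, or 14.8 kcal/mol; the calculation in the conductor-like model of toluene gives 15.2 kcal/mol, a distance of 0.4 kcal/mol, inside the margin; the barrier in the gas phase, left as it is, lies 2.0 kcal/mol from the value computed in the conductor-like model of toluene. This step's gas-phase barrier is better taken from ωB97M-V/def2-TZVP, which on the same geometries gives 20.2 kcal/mol.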